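`N[C:2](C1[CH2:9][CH:1]1[OH:8])=[O:6]>>N[C:2]1([OH:6])C([CH:1]=[O:8])[CH2:9]1`

Which has come furthest in bond order at the transition state: the bond between oxygen and hydrogen of the hydroxyl group, the ring bond between the methylene carbon and the carbinol carbon, or one of the two new bonds at the amide group?

The reactant `N[C:2](C1[CH2:9][CH:1]1[OH:8])=[O:6]` is a cyclopropane with a primary amide group and a hydroxyl group on neighbouring ring carbons. The product `N[C:2]1([OH:6])C([CH:1]=[O:8])[CH2:9]1` is a cyclopropane with an amino and a hydroxyl group on one carbon and an aldehyde group next to it. C9-C2 and O6-H8 form; C1-C9 and O8-H8 break.

In the order reactant end of the path, transition state, product end, the bonds that change have these Wiberg orders (IAO basis, at B3LYP-D3(BJ)/def2-SVP): C9-C2 0.01, 0.33, 0.98; O6-H8 0.08, 0.66, 0.78; C1-C9 0.99, 0.29, 0.02; O8-H8 0.78, 0.19, 0.08; C1-O8 1.04, 1.63, 1.80; C2-O6 1.62, 1.24, 1.00.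

O8-H8 is the hydroxyl bond of the reactant, and C9-C2 joins the ring methylene to the amide carbon. In the calculation, at the transition state O8-H8, which breaks, has gone through 83% of its change in bond order, the most among the bonds that form or break, and C9-C2, which forms, through 33%, the least.

The transition state has a single imaginary frequency of 246i cm-1; of the stretching of the four forming and breaking bonds in that mode C9-C2 makes up the largest share, 44%.

Atom by atom, the IAO charge, at B3LYP-D3(BJ)/def2-SVP, in e at the reactant end of the path, the transition state, the product end: C9 -0.28, -0.52, -0.27; C1 0.12, 0.20, 0.26; O8 -0.52, -0.45, -0.42; H8 0.34, 0.35, 0.34; O6 -0.51, -0.44, -0.54; C2 0.44, 0.40, 0.35.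

C9 is the methylene carbon, a ring member on both sides of the drawing, bonded to the carbinol carbon C1 in the reactant and to the former amide carbon C2 in the product. By the computed charges, at the transition state C9 is more negative than at the reactant end of the path, by 0.24 e, and than at the product end, by 0.25 e.

Taken together, the named atoms bear more charge, whatever its sign, at the transition state than at either end of the path.

Added up over the changing bonds that end at one atom, the Wiberg orders at the reactant end of the path, at the transition state and at the product end come to: C9 (C9-C2 and C1-C9): 1.00, 0.62, 1.00, lowest at the transition state.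

Lowest at the transition state, by 0.10 or more against both ends, in 95, neither lowest nor highest by that much in 5, highest in 0: that is how the sum of the orders of an atom's changing bonds stands in every 100 named atoms, in the steps computed for this set as this one was, that have two or more such bonds and are more negative at the transition state than at either end of the path; C9 is among the 95 with the lowest sum at the transition state.

For the passage of H8 from O8 to O6 and of C9 from C1 to C2 in the same step, the calculation gives a barrier of 55.4 kcal/mol in electronic energy above the minimum at the reactant end of the path at ωB97M-V/def2-TZVP//B3LYP-D3(BJ)/def2-SVP in the gas phase.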